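`C[O:8][CH2:3][N:2]=[C:7]=N`

The ring of atoms in which the bonds change has four members at the saddle point, O8, C3, N2 and C7, in the step `C[O:8][CH2:3][N:2]=[C:7]=N>>[H]/N=[C:7](\[N:2]=[CH2:3])[O:8]C`. In this step, as in every member of its class, a carbon-oxygen bond forms, a carbon-oxygen bond breaks, a carbon-nitrogen single bond becomes a double bond and a carbon-nitrogen double bond becomes a single bond; the members are steps that start from one molecule, all from a public data set and recomputed here. The class takes in which changing bonds share an atom and leaves out all else in a structure; in size the members go up to 9 non-hydrogen atoms. The reactant is an open-chain carbodiimide. Its oxygen O8 carries a methyl group on one side and the methylene carbon C3 on the other. C3 bears two hydrogens and a single bond to N2, which has no hydrogen and a double bond to C7. C7, the central carbon of the carbodiimide unit, bears no hydrogen and has its second double bond to a terminal nitrogen with one hydrogen. O8 and C7 stand apart in this chain, with C3 and N2 between them. Between the two drawn structures the methoxy group passes from C3 to C7, across N2. O8-C7 forms as a new carbon-oxygen bond, and C3-O8 breaks. N2-C7 drops to a single bond, and C3-N2 rises to a double bond. What is new in the product is a methylene end, C3, doubly bound to N2, with N2 now a bridge between that end and C7, and a C7 that carries the methoxy group through O8 alongside its single bond to N2 and its double bond to the terminal nitrogen. The two barriers told here count from the minimum at the reactant end of the path; in this class one molecule passes through the saddle point; all at B3LYP-D3(BJ)/def2-SVP, geometries and harmonic frequencies too, as an ideal gas at 298.15 K and 1 atm. To reach a free energy of activation the electronic barrier is corrected for zero-point energy, for thermal enthalpy and, through minus the temperature times its change, for entropy. This step's barrier is 50.3 kcal/mol in electronic energy and 50.2 kcal/mol in free energy: a correction of -0.1 kcal/mol. Over 66 counted steps of the class: a median correction of -1.5 kcal/mol, -2.9 kcal/mol to -0.5 kcal/mol for four in five; this step's correction lies over that range. The rule to carry over: electronic barrier less 1.5 kcal/mol gives the barrier in free energy, within 1.4 kcal/mol for at least four in five counted steps. What the median correction gives here, 48.8 kcal/mol, misses the computed 50.2 kcal/mol by 1.4 kcal/mol: inside the margin; the margin is the longer of that range's two sides from the median, so a step beyond the end nearer the median can still lie inside it.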